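Six reacting atoms form the ring in which the bonds change at the transition state. Four of them come from the diene `CC(=O)O/[CH:4]=[CH:1]/[CH:6]=[CH2:5]`, in the chain C4, C1, C6, C5, and two from the alkyne `O=[N+]([O-])[C:3]#[C:7]C(F)(F)F`, C3 and C7. C4 carries the oxygen of the ester group, and C5 is the methylene end of the chain. C3 carries the nitro group, and C7 the trifluoromethyl group.

Which end of the diene meets which carbon of the alkyne? Two answers can be drawn. On the ortho path, `CC(=O)O/[CH:4]=[CH:1]/[CH:6]=[CH2:5].O=[N+]([O-])[C:3]#[C:7]C(F)(F)F>>CC(=O)O[C@H:4]1[CH:1]=[CH:6][CH2:5][C:7](C(F)(F)F)=[C:3]1[N+](=O)[O-]`, C5-C7 and C4-C3 form. The new ring then has the nitro-bearing C3 bonded to C4, the carbon with the ester oxygen, and the trifluoromethyl-bearing C7 bonded to C5. On the meta path, `CC(=O)O/[CH:4]=[CH:1]/[CH:6]=[CH2:5].O=[N+]([O-])[C:3]#[C:7]C(F)(F)F>>CC(=O)O[C@@H:4]1[CH:1]=[CH:6][CH2:5][C:3]([N+](=O)[O-])=[C:7]1C(F)(F)F`, C5-C3 and C4-C7 form. Here C3 is bonded to C5, and C7 stands between C3 and C4.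

What happens to the rest of the ring? On either path, C6-C1 rises to a double bond, and C5-C6 and C1-C4 drop to single bonds. C7-C3 drops to a double bond. The fork, then, lies in the pairing of the chain ends with the alkyne carbons.

Two things stay open. How far have the two new bonds come at each transition state? And how high is each barrier? Progress along a bond needs a measure, and here bond orders are Wiberg bond orders in the IAO basis, at B3LYP-D3(BJ)/def2-SVP.

Start with the ortho path and its two new bonds. C5-C7 has made 27% of its change in bond order at the ortho transition state, and C4-C3 has made 10% of its change in bond order. On average the two forming bonds stand at 18% of their change in bond order, and the optimised structure has a synchronicity of 0.56 at the ortho transition state.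

Now the meta path, with the two alkyne carbons exchanged. C5-C3 has made 24% of its change in bond order at the meta transition state, and C4-C7 has made 16% of its change in bond order. On average the two forming bonds stand at 20% of their change in bond order, and the computed structure shows a synchronicity of 0.81 at the meta transition state.

With the bonds settled, the energies come next. Both paths start from the same two molecules, the diene and the alkyne drawn above. One convention covers the energies: what follows is electronic energy at ωB97M-V/def2-TZVP on geometries from B3LYP-D3(BJ)/def2-SVP in the gas phase, with each barrier counted from the separated molecules, wherever nothing else is named.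

How high are the two barriers, then? From the meta path to the ortho path the barrier in electronic energy above the separated molecules at ωB97M-V/def2-TZVP//B3LYP-D3(BJ)/def2-SVP in the gas phase goes down by 1.9 kcal/mol, from 7.5 kcal/mol to 5.6 kcal/mol. In the verdict of the calculation, the ortho path is favoured over the meta path, of the paths computed.

What sets the two paths apart? The products come up for a start, two rings with the same atoms in a different arrangement. The reaction energy in electronic energy between the separate, relaxed molecules of the two sides at ωB97M-V/def2-TZVP//B3LYP-D3(BJ)/def2-SVP in the gas phase on the meta path, -84.2 kcal/mol, and that on the ortho path, -84.4 kcal/mol, are about the same.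

Where along the path do the two saddle points stand? The transition state is early in both paths. For the new bonds taken as a pair, the mean share of their change in bond order that the two forming bonds have made at the meta transition state, 20%, and that at the ortho transition state, 18%, are about the same.

And the balance between the two new bonds at each saddle point? The synchronicity at the meta transition state, 0.81, is larger than that at the ortho transition state, 0.56.

One question remains: what do the two barriers come to with the method that gave the geometries? The barrier in electronic energy above the separated molecules at B3LYP-D3(BJ)/def2-SVP in the gas phase on the ortho path, -1.7 kcal/mol, is lower than that on the meta path, 1.3 kcal/mol.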